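`CC(=O)/[CH:8]=[N+:9](\C)[CH2-:2].C/[CH:6]=[CH:3]/[N+](=O)[O-]`

I begin with what stays the same. Both reactions start from one molecule, `CC(=O)/[CH:8]=[N+:9](\C)[CH2-:2]`. Its reacting chain runs C2, N9, C8. C8 carries a carbonyl group, and N9 carries a methyl group. None of that changes between the two reactions. The second partner is an alkene in both, with C3 and C6 as its double-bonded carbons, and C6 carries a methyl group each time. I write out the nitro member in full: `CC(=O)/[CH:8]=[N+:9](\C)[CH2-:2].C/[CH:6]=[CH:3]/[N+](=O)[O-]>>CC(=O)[C@H:8]1[N:9](C)[CH2:2][C@@H:6](C)[C@@H:3]1[N+](=O)[O-]`. Two bonds form, C8-C3 and C2-C6. The alkene bond C3-C6 drops to a single bond, and so does C8-N9. The drawn product is a ring of five atoms, four carbons and one nitrogen.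

Now the one difference. It sits on C3. The nitro member has a nitro group there, `C/[CH:6]=[CH:3]/[N+](=O)[O-]`. The methyl member has a methyl group there, `C/[CH:3]=[CH:6]/C`. I note the position: the changed group stands directly on an atom that gains a bond.

That leaves me with questions. How high is each barrier? What has happened to each new bond at the transition state? How evenly do the two bonds change? Where does the step end?

I take the barrier now. For the energies I fix one convention: unless something else is named, barriers are counted from the separated molecules and given in electronic energy, in the gas phase, at ωB97M-V/def2-TZVP//B3LYP-D3(BJ)/def2-SVP. In the calculation, going from the methyl member to the nitro member lowers the barrier in electronic energy above the separated molecules at ωB97M-V/def2-TZVP//B3LYP-D3(BJ)/def2-SVP in the gas phase by 10.3 kcal/mol, from 6.7 kcal/mol to -3.6 kcal/mol.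

Next I go to the two transition states. For the bonds I fix a scheme too: the bond orders are of Wiberg's kind, in the IAO basis, at B3LYP-D3(BJ)/def2-SVP.

I start at the changed atom. The bond that closes onto C3 is C8-C3. How far has it come? The share of its change in bond order that C8-C3 has made at the transition state of the methyl member, 24%, is larger than that at the transition state of the nitro member, 10%.

Then I move to the other alkene carbon. C6 has its methyl group in both members, and C2-C6 is the new bond there. How far has that one come? The share of its change in bond order that C2-C6 has made at the transition state of the nitro member, 25%, is smaller than that at the transition state of the methyl member, 37%.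

Now I set the two new bonds beside each other within each member. How evenly do they change? The synchronicity at the transition state of the methyl member, 0.79, is larger than that at the transition state of the nitro member, 0.58.

Where do the transition states stand on the path? The transition state is early in both members.

I turn to the end of the step, the ring product. The reaction energy in electronic energy between the separate, relaxed molecules of the two sides at ωB97M-V/def2-TZVP//B3LYP-D3(BJ)/def2-SVP in the gas phase for the methyl member, -60.7 kcal/mol, and that for the nitro member, -60.4 kcal/mol, are about the same.

I return to the barriers. A second pair stands beside the first: the barrier in electronic energy above the separated molecules at B3LYP-D3(BJ)/def2-SVP in the gas phase for the nitro member, -9.3 kcal/mol, is lower than that for the methyl member, 2.7 kcal/mol.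

Now I average the two new bonds for each member. The mean share of their change in bond order that the two forming bonds have made at the transition state of the nitro member, 18%, is smaller than that at the transition state of the methyl member, 30%.

Does the mean share go along with the barrier here?

In this pair the lower barrier in electronic energy above the separated molecules at ωB97M-V/def2-TZVP//B3LYP-D3(BJ)/def2-SVP in the gas phase goes with the smaller mean share of their change in bond order that the two forming bonds have made at the transition state.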